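Bonds to make and to break, by atom label, in this reaction: `O=[N+]([O-])/[CH:6]=[CH:2]/[CH:4]=[CH2:7].CC(=O)/[CH:3]=[CH:9]/C(F)(F)F>>CC(=O)[C@H:3]1[C@@H:6]([N+](=O)[O-])[CH:2]=[CH:4][CH2:7][C@@H:9]1C(F)(F)F`. C7-C9 forms and C6-C3 forms, two new carbon-carbon bonds between the two molecules, and no bond breaks outright. C2-C6 drops to a single bond, C7-C4 drops to a single bond, C9-C3 drops to a single bond, and C4-C2 rises to a double bond. One molecule is an open chain of four carbons, running C6, C2, C4, C7, with its two double bonds at the ends of the chain and a single bond in the middle. C6 carries a nitro group and one hydrogen, and C7 is a plain methylene end. The other molecule is a simple alkene, E as drawn, with one hydrogen on each alkene carbon. C3 carries an acetyl group, a methyl ketone, and C9 carries a trifluoromethyl group. The reacting atoms make a ring of six at the transition state, which is the endo one with acetyl as the reference group, and s-cis at that carbonyl on C3. What is new in the product is a six-membered carbon ring, with three neighbouring ring carbons, C6, C3 and C9, each a stereocentre as drawn, and C7 now a ring methylene.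

For this reaction's class there is a card (a summary in numbers, counted over reactions of one class), made from 39 reactions that we computed ourselves; as drawn, each is a Diels-Alder reaction; these reactions all pair a 1-substituted open-chain diene with an (E)-1,2-disubstituted alkene; the card takes, of each reaction, the path that puts the dienophile's carbonyl, cyano or nitro group on its double bond endo (under the diene, towards its two inner carbons) and places the carbon that bears it 1,2 to the diene's substituted carbon on the new ring. A barrier counts from the separated molecules; all energies are electronic, at ωB97M-V/def2-TZVP//B3LYP-D3(BJ)/def2-SVP in the gas phase. Eight of ten barriers of the card lie between 15.1 kcal/mol and 24.7 kcal/mol; the median is 18.4 kcal/mol. The card checks itself: one member is left out and estimated by the median of the rest, and so each in turn; the mean miss is 3.1 kcal/mol, and for 51% of the members the estimate comes within two kcal/mol. The estimate for this reaction is 18.4 kcal/mol: the median of the members beside it. Calculated, this reaction's barrier is 13.1 kcal/mol. Against the card's middle eight tenths this barrier lies under the span's lower end. Estimate and calculation lie 5.3 kcal/mol apart, the estimate too high; on the mean the card errs by 3.1 kcal/mol, so this miss is the larger. Of the two forming bonds the card counts, in each reaction, the shorter and the longer; at the saddle point, the shorter forming bond (C7-C9 here) spans 1.99 Å to 2.17 Å over the card's middle eight tenths, is estimated at 2.07 Å and calculated at 2.12 Å; the longer forming bond (C6-C3 here) spans 2.30 Å to 2.57 Å over the card's middle eight tenths, is estimated at 2.46 Å and calculated at 2.43 Å.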